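`CS(=O)(=O)[N:5]=[N+:7]=[N-:8].OC[C:4]#[CH:6]`

One group differs between the two reactions, and it sits on C4, an alkyne carbon: a hydroxymethyl group in one member, a dimethoxyboryl group in the other. The hydroxymethyl member is drawn as `CS(=O)(=O)[N:5]=[N+:7]=[N-:8].OC[C:4]#[CH:6]>>CS(=O)(=O)[n:5]1[n:7][n:8][c:4](CO)[cH:6]1`, and the dimethoxyboryl member as `CS(=O)(=O)[N:5]=[N+:7]=[N-:8].COB(OC)[C:4]#[CH:6]>>COB(OC)[c:4]1[n:8][n:7][n:5](S(C)(=O)=O)[cH:6]1`. The azide `CS(=O)(=O)[N:5]=[N+:7]=[N-:8]` is common to both. Each reaction joins the two end nitrogens of the azide to the two alkyne carbons: N5-C6 forms, and N8-C4 forms. C4 is thus itself an atom that gains a bond, and the varied group stands directly on it, whereas C6 carries its hydrogen. The product in each case holds a ring of five atoms.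

Three things have to be known before anything is claimed. Does the swap on C4 alter the barrier, and by how much? Does it show at N8-C4, the new bond on that same carbon? Or does it reach N5-C6 as well, at the other alkyne carbon?

For the energies, unless something else is named, barriers are counted from the separated molecules and given in electronic energy, in the gas phase, at ωB97M-V/def2-TZVP//B3LYP-D3(BJ)/def2-SVP. In the calculation, going from the dimethoxyboryl member to the hydroxymethyl member raises the barrier in electronic energy above the separated molecules at ωB97M-V/def2-TZVP//B3LYP-D3(BJ)/def2-SVP in the gas phase by 1.4 kcal/mol, from 17.4 kcal/mol to 18.8 kcal/mol.

A gap in energy leaves open where in the structure the two members part. Each transition state has to be inspected, bond by bond, beginning on the carbon that bears the group. How long is N8-C4? In the optimised structures, N8-C4 at the transition state of the dimethoxyboryl member, 2.25 Å, is longer than that bond at the transition state of the hydroxymethyl member, 2.21 Å. And N5-C6, on the carbon that carries the hydrogen? N5-C6 at the transition state of the hydroxymethyl member, 2.18 Å, is longer than that bond at the transition state of the dimethoxyboryl member, 2.08 Å. Inside one member the two distances can also be set against each other: N5-C6 at the transition state of the dimethoxyboryl member, 2.08 Å, is shorter than N8-C4, 2.25 Å. The hydroxymethyl member has N5-C6 at 2.18 Å and N8-C4 at 2.21 Å at the transition state of the hydroxymethyl member.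

A distance by itself leaves open how much of a bond has been made, and a sceptic wants a second measure: the bond orders are of Wiberg's kind, in the IAO basis, at B3LYP-D3(BJ)/def2-SVP. Which of the new bonds has come further in each member? At the transition state of the dimethoxyboryl member, N5-C6 and N8-C4 are about equally far along. At the transition state of the hydroxymethyl member, N5-C6 and N8-C4 are about equally far along. Do the two members part ways on these shares? The two members are about the same in the share of its change in bond order that N5-C6 has made and the share of its change in bond order that N8-C4 has made, all at the transition state. Where on the path do the saddle points stand? The transition state is early in both members.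

How do the two steps end? The reaction energy in electronic energy between the separate, relaxed molecules of the two sides at ωB97M-V/def2-TZVP//B3LYP-D3(BJ)/def2-SVP in the gas phase for the dimethoxyboryl member, -63.6 kcal/mol, is higher than that for the hydroxymethyl member, -67.8 kcal/mol. What do the energies from the geometry optimisation itself say of the two barriers? The barrier in electronic energy above the separated molecules at B3LYP-D3(BJ)/def2-SVP in the gas phase for the dimethoxyboryl member, 11.2 kcal/mol, and that for the hydroxymethyl member, 12.1 kcal/mol, are about the same.

Does the N5-C6 distance at the transition state go along with the barrier here?

In this pair the lower barrier in electronic energy above the separated molecules at ωB97M-V/def2-TZVP//B3LYP-D3(BJ)/def2-SVP in the gas phase goes with the shorter N5-C6 distance at the transition state.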